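Note to self: start with the groups on the labelled atoms of this reaction: `CC(C)C[C:4](=O)[O:9]/[C:3](C)=[CH:5]\[C:1](C(F)(F)F)=[O:7]>>CC(C)C[C:4](=O)[O:7]/[C:1](C(F)(F)F)=[CH:5]\[C:3](C)=[O:9]`.

On the left, C3 carries a methyl group and O9, and O9 carries the acyl carbon C4. C4 has its own carbonyl oxygen, which carries no label, and an isobutyl chain. C3 is doubly bonded to C5, a carbon with one hydrogen. C5 is joined to C1, and C1 carries the trifluoromethyl group and the carbonyl oxygen O7. So the left-hand structure is an enol ester with a trifluoroacetyl group on its vinylic carbon C5. As drawn, O9 and C1 stand on the same side of the double bond between C3 and C5.

On the right, the methyl group is still on C3 and the trifluoromethyl group is still on C1, but the acyl group now sits on O7. C3 has become the ketone carbon, with O9 as its carbonyl oxygen, and C1 has become the enol carbon. As drawn, O7 and C3 stand on the same side of the new double bond between C1 and C5. Both structures hold the same atoms, so this is an isomerisation: the acyl group passes from one oxygen to the other.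

Now read along the atoms O7, C1, C5, C3, O9. On the left the bonds in that run go double, single, double, single. On the right they go single, double, single, double. C4 trades O9 for O7 in the same step, and the isobutyl chain and the acyl carbonyl stay as they are. Question for later me: how high is the barrier of this acyl shift?

Each number in a solvent rests on single points at the gas-phase geometries, in electronic energy at B3LYP-D3(BJ)/def2-SVP, and is set against the gas phase; the barrier is counted from the minimum at the reactant end of the path; up to 0.5 kcal/mol counts as about the same.

The calculation gives a barrier of 12.5 kcal/mol in the gas phase.

In the conductor-like model acetonitrile raises the barrier by 1.2 kcal/mol and toluene raises it by 0.7 kcal/mol.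

In SMD acetonitrile raises the barrier by 1.1 kcal/mol and toluene raises it by 0.6 kcal/mol.

Which of the two continuum models is used, the conductor-like one or SMD, moves the barrier by no more than 0.5 kcal/mol for either solvent.

Charges are IAO charges.

The labelled atoms as drawn are C1, C3, C4, C5, O7 and O9: at them O7-C4 forms, O9-C4 breaks, C1-C5 and C3-O9 rise to double bonds, and O7-C1 and C5-C3 drop to single bonds.

At the transition state the labelled atoms bear 0.16 e more charge, signs aside, than at the reactant end of the path.

Take 100 steps computed alike whose labelled atoms bear over 0.10 e more charge, signs aside, at the transition state: acetonitrile in the conductor-like model lowers the barrier in 62 of them, leaves it about the same in 21 and raises it in 17; this step is among the 17 with the higher barrier; in SMD acetonitrile raises this step's barrier.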